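Start with the groups in this drawing: `O=S(=O)(c1ccccc1)[CH:8]=[N+:3]=[N-:2].C/[CH:6]=[CH:1]\C=O>>C[C@@H:6]1[C@H:8](S(=O)(=O)c2ccccc2)[N:3]=[N:2][C@@H:1]1C=O`. Partner A is `[N-:2]=[N+:3]=[CH:8]S(=O)(=O)c1ccccc1`, which bears N2, N3 and C8, and partner B is `C/[CH:6]=[CH:1]\C=O`, which bears C1 and C6. What sits on the reacting atoms? Look at partner A: C8 carries one hydrogen and the phenylsulfonyl group, and it is bonded to N3, which bears the formal positive charge. N2, with the formal negative charge, stands at the end of that chain. Now partner B: C6 carries the methyl group, and C1 carries the aldehyde group, whose carbonyl group sits directly on C1.

The step drawn here, read from left to right, is a 1,3-dipolar cycloaddition of a diazo compound to an alkene.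

What has to change? Two bonds form: C8-C6 and N2-C1. C8-N3 drops to a single bond, and so does C6-C1. The product is a ring of five atoms, and the sulfonyl, methyl and aldehyde groups all stay on it as substituents.

A word on the yardstick: the bond orders are of Wiberg's kind, in the IAO basis and the charges are IAO charges, at B3LYP-D3(BJ)/def2-SVP. Now you can put the open questions. How long are the two new bonds at the saddle point, and which one has come further?

The optimised structure has 2.16 Å for C8-C6 and 2.38 Å for N2-C1 at the transition state. Compare the finished ring, with C8-C6 at 1.54 Å at the product end of the path and N2-C1 at 1.48 Å. In terms of bond order, C8-C6 has covered 41% of the way to its product bond order at the transition state, and N2-C1 has covered 24% of the way to its product bond order. C8-C6 is further along than N2-C1 at the transition state.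

Where does that put the saddle point between the two ends? The two forming bonds have made 33% of their change in bond order on average at the transition state, and the transition state is early. What about the bonds of the starting molecules? At that same point you find a C8-N3 bond order of 1.23 at the transition state and a C6-C1 bond order of 1.45. Along the path the bonds change in one stage.

Which partner gives electrons? Partner A has given up 0.13 e of charge at the transition state, and partner B has taken up 0.13 e of charge at the transition state.

Now for energies, and here is the convention: energies are given in free energy (harmonic, 1 atm) at ωB97M-V/def2-TZVP//B3LYP-D3(BJ)/def2-SVP in the gas phase, unless something else is named, and a barrier is counted from the separated molecules. What does it cost to bend each partner into shape? The electronic distortion energy of partner A at B3LYP-D3(BJ)/def2-SVP in the gas phase, 21.2 kcal/mol, is larger than that of partner B, 9.7 kcal/mol. How does that balance against the attraction between the partners? The 21.2 kcal/mol of electronic energy to distort partner A, the 9.7 kcal/mol of electronic energy to distort partner B and the electronic interaction energy of -22.4 kcal/mol between them add up to the barrier of 8.5 kcal/mol in electronic energy above the separated molecules at B3LYP-D3(BJ)/def2-SVP in the gas phase.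

So how high is the barrier once you count free energy? The calculation gives a barrier of 32.3 kcal/mol in free energy (harmonic, 1 atm) above the separated molecules at ωB97M-V/def2-TZVP//B3LYP-D3(BJ)/def2-SVP in the gas phase. And where does the step end? It closes with a -15.2 kcal/mol reaction energy in free energy (harmonic, 1 atm) between the separate, relaxed molecules of the two sides at ωB97M-V/def2-TZVP//B3LYP-D3(BJ)/def2-SVP in the gas phase.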